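`CCC[C:8]#[N+:5][S-:7].O=C[CH:3]=[CH2:1]>>CCC[C:8]1=[N:5][S:7][CH2:1][C@H:3]1C=O`

`CCC[C:8]#[N+:5][S-:7].CS[CH:3]=[CH2:1]>>CCC[C:8]1=[N:5][S:7][CH2:1][C@@H:3]1SC`

The two reactions shown share their class: either one, taken from left to right as drawn, is a 1,3-dipolar cycloaddition of a nitrile sulfide to an alkene.

Same in both: the left-hand side holds the nitrile sulfide, with its propyl chain on C8, beside an alkene whose C1 end is a methylene carbon. The right-hand side of each is one molecule containing a five-membered ring. Going round that ring: C8, N5, S7, C1, C3. Two bonds form, C8-C3 and S7-C1. C3-C1 drops to a single bond. C8-N5 is drawn triple on the left and double on the right. No pair of atoms loses its connection entirely; what is gone on the right is the formal charge drawn on N5 and on S7.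

The one changed group sits on C3. In the formyl member it is the formyl group, attached through its carbon. In the methylthio member it is the methylthio group, attached through its own sulfur, an atom distinct from S7. On the left, C3 is the alkene carbon carrying that group, double-bonded to C1. On the right, C3 is a ring carbon carrying it, bonded to C8 and C1. On both sides, then, the group stands directly on an atom whose bonds change.

The reaction energies compared are electronic ones, from the single level B3LYP-D3(BJ)/def2-SVP; which member has the lower, that is the more negative, reaction energy is said only for differences above 1.0 kcal/mol; a reaction energy is, for both members, the difference between the separate, relaxed molecules of the two sides, left-hand side subtracted from right-hand side; in the solvent model no structure is relaxed again: reactants and products stand as optimised in the gas phase.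

In the gas phase, -40.1 kcal/mol is computed as the reaction energy of the formyl member, -43.2 kcal/mol as that of the methylthio member; the two differ by 3.1 kcal/mol, with the methylthio member the lower.

For the reaction energy in a conductor-like polarizable continuum model of toluene the calculation returns -38.3 kcal/mol for the formyl member and -41.3 kcal/mol for the methylthio member; the methylthio member's reaction energy is the lower of the two, by 3.0 kcal/mol.

Subtracting the formyl member's reaction energy from the methylthio member's gives the energy of a formal exchange: the methylthio member's reaction forwards, the formyl member's backwards.

As the medium changes, the formyl member's reaction energy shifts by +1.8 kcal/mol, the methylthio member's by +1.9 kcal/mol; the difference was -3.1 kcal/mol and becomes -3.0 kcal/mol: a change of 0.1 kcal/mol.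

For this class the count runs over 1,131 pairs, which draw on 621 reactions: the median sizes are 1.4 kcal/mol for the shift of a reaction energy and 0.4 kcal/mol for the change of a difference; in eight pairs out of ten the change stays at 0.8 kcal/mol or less; a lower member can be named in the gas phase in 879 pairs: in the conductor-like model of toluene the same member is lower in 854, the other in 1, and the call is too close in 24; this pair is part of that count.

If a further pair from the class is to be judged, carry the difference in the gas phase over unchanged; eight times out of ten the difference in the conductor-like model of toluene lies within 0.8 kcal/mol of that; the ranking is kept in 854 of 879 ranked pairs; single reaction energies are shifted at least twice as much, 1.4 kcal/mol against 0.4 kcal/mol in the median; agreement between the two settings is counted; the accuracy of the continuum model is a separate matter.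

Carried over unchanged, this pair's difference would be off by 0.1 kcal/mol, within the 0.8 kcal/mol allowed; in the gas phase as in the conductor-like model of toluene, the lower reaction energy belongs to the methylthio member.

How often such an estimate holds was counted on some computed cases of the class; for further cases it may hold less often.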